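Groups first, in `CC[C:8]#[N+:2][N-:9]C.C[Si](C)(C)[C:7]#[CH:6]>>CC[c:8]1[n:2][n:9](C)[cH:6][c:7]1[Si](C)(C)C`: an ethyl group sits on C8 and a methyl group on N9, while N2, between them, carries no group at all. On the other molecule a trimethylsilyl group sits on C7, and C6 next to it bears a single hydrogen. The first molecule is a chain of three reacting atoms, one carbon and two nitrogens: C8 is triply bonded to N2, N2 carries the formal plus charge and N9 carries the formal minus charge. The second molecule is trimethylsilylacetylene, with C7 and C6 as its two triply bonded carbons. The chain adds across that triple bond by its two ends. C8-C7 forms at one end of the chain, joining the carbon with the ethyl group to the carbon with the silicon group. N9-C6 forms at the other end, joining the nitrogen with the methyl group to the carbon with the hydrogen. As drawn, C7-C6 drops to a double bond, and C8-N2 drops to a double bond as well. The product is a pyrazole, a new ring of five atoms, and the formal charges of the chain are gone from it.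

A card (the numbers of one class's reactions, counted together) of this reaction's class rests on 33 reactions that we have computed ourselves; each is, as drawn, a 1,3-dipolar cycloaddition of a nitrile imine to an alkyne; these reactions all pair a nitrile imine with a terminal alkyne; the card takes, of each reaction, the path that bonds the substituted carbon of the alkyne to the carbon end of the dipole; in all they have 10 to 15 non-hydrogen atoms. Energies are electronic energies at ωB97M-V/def2-TZVP//B3LYP-D3(BJ)/def2-SVP in the gas phase; a barrier counts from the separated molecules. On the card the middle eight tenths of the barriers run from 1.5 kcal/mol to 9.4 kcal/mol, around a median of 5.5 kcal/mol. Estimating each member by the median of all the others gives a mean absolute error of 2.3 kcal/mol, and 52% of the members come out within two kcal/mol. Made without this reaction, the estimate is 5.4 kcal/mol. Calculated, this reaction's barrier is 5.9 kcal/mol. This barrier lies inside the span in which eight of ten of the card's barriers lie. The estimate stands 0.5 kcal/mol too low, which is smaller than the 2.3 kcal/mol that the card errs by on the mean. At the saddle point, eight of ten of the card's reactions show C8-C7 at 2.32 Å to 2.47 Å; estimate 2.36 Å, calculation 2.48 Å; eight of ten of the card's reactions show N9-C6 at 2.28 Å to 2.45 Å; estimate 2.38 Å, calculation 2.28 Å.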